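Start with what you can read off the structures as drawn. In `CC[C:8]([CH:9]=[CH2:5])=[CH2:6]` an ethyl group sits on C8; C8 is double-bonded to the methylene end C6, and its neighbour C9 is double-bonded to the methylene end C5. In `CC(=O)OC[CH:3]=[O:7]` the aldehyde carbon C3, double-bonded to O7, carries an acetoxymethyl group. The whole step reads `CC[C:8]([CH:9]=[CH2:5])=[CH2:6].CC(=O)OC[CH:3]=[O:7]>>CC[C:8]1=[CH:9][CH2:5][C@H:3](COC(C)=O)[O:7][CH2:6]1`. The step drawn here, read from left to right, is a hetero-Diels-Alder reaction of a diene with a heterodienophile. The drawn product holds a ring of six atoms, and C5-C3 and C6-O7 are the two new bonds.

What would you expect from the structures alone? The forecaster reasoned that the ethyl group would be a weak donor and raise the reactivity of the diene a little. It reasoned that the acetoxy group would pull electron density and make C3 somewhat more electrophilic. The forecaster judged that with no conjugating activator this would stay an uncatalysed thermal reaction of a simple aldehyde. It argued that a strong carbon-oxygen double bond would give less release than an all-carbon case. It expected a reaction clearly downhill but not deeply exothermic.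

Now for the calculation: the level is ωB97M-V/def2-TZVP//B3LYP-D3(BJ)/def2-SVP in the gas phase, the energies are given in electronic energy and a barrier is counted from the separated molecules, unless something else is named. How high is the climb? The calculation gives a barrier that comes to 23.5 kcal/mol in electronic energy above the separated molecules at ωB97M-V/def2-TZVP//B3LYP-D3(BJ)/def2-SVP in the gas phase. On that height, the blind forecast of 27.0 kcal/mol for the barrier in electronic energy above the separated molecules at ωB97M-V/def2-TZVP//B3LYP-D3(BJ)/def2-SVP in the gas phase lies 3.5 kcal/mol over the calculated value.

One saddle point can carry several honest numbers, so go through the kinds of energy in turn. With zero-point energy you have a barrier that comes to 25.6 kcal/mol in electronic energy with zero-point energy above the separated molecules at ωB97M-V/def2-TZVP//B3LYP-D3(BJ)/def2-SVP in the gas phase. Next comes a barrier that comes to 24.8 kcal/mol in enthalpy above the separated molecules at ωB97M-V/def2-TZVP//B3LYP-D3(BJ)/def2-SVP in the gas phase.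

What is a free energy of activation? It is the quantity that enters the rate constant of transition-state theory, the gap between the transition state and the reactants in their standard state. Here you meet a barrier that comes to 38.8 kcal/mol in free energy (harmonic, 1 atm) above the separated molecules at ωB97M-V/def2-TZVP//B3LYP-D3(BJ)/def2-SVP in the gas phase. Treat the low modes after Grimme and you reach a barrier that comes to 39.8 kcal/mol in free energy (low modes after Grimme, 1 atm) above the separated molecules at ωB97M-V/def2-TZVP//B3LYP-D3(BJ)/def2-SVP in the gas phase. Change the standard state as well and you find a barrier that comes to 37.9 kcal/mol in free energy (low modes after Grimme, 1 M) above the separated molecules at ωB97M-V/def2-TZVP//B3LYP-D3(BJ)/def2-SVP in the gas phase.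

Now keep the geometries and swap the method. With the saddle point and the minima on both sides kept as optimised at B3LYP-D3(BJ)/def2-SVP, the barrier in electronic energy above the separated molecules in the gas phase comes to 16.1 kcal/mol at B3LYP-D3(BJ)/def2-SVP, 15.0 kcal/mol at B3LYP-D3(BJ)/6-31G(d), 19.7 kcal/mol at ωB97X-D/def2-SVP, 23.8 kcal/mol at ωB97X-D/def2-TZVP and 23.5 kcal/mol at ωB97M-V/def2-TZVP.

What happens when a continuum surrounds the molecules? The barrier, counted from the separated molecules, rises by 1.4 kcal/mol on the way from the gas phase into a conductor-like polarizable continuum model of toluene, at B3LYP-D3(BJ)/def2-SVP, in electronic energy. For the second solvent, the barrier, counted from the separated molecules, rises by 2.6 kcal/mol on the way from the gas phase into a conductor-like polarizable continuum model of acetonitrile, at B3LYP-D3(BJ)/def2-SVP, in electronic energy.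

Where does the step lead? The path ends with a reaction energy that comes to -25.5 kcal/mol in electronic energy between the minima at the two ends of the path at ωB97M-V/def2-TZVP//B3LYP-D3(BJ)/def2-SVP in the gas phase. Then comes a reaction energy that comes to -28.5 kcal/mol in electronic energy between the separate, relaxed molecules of the two sides at ωB97M-V/def2-TZVP//B3LYP-D3(BJ)/def2-SVP in the gas phase. The blind forecast of -18.0 kcal/mol for the reaction energy in electronic energy between the separate, relaxed molecules of the two sides at ωB97M-V/def2-TZVP//B3LYP-D3(BJ)/def2-SVP in the gas phase lies 10.5 kcal/mol over the calculated value.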